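How far does the barrier of this addition move when the cyclopropyl group on the amine is replaced by a pentafluorophenyl group?

Let us begin with the drawing and go through it patiently. The cyclopropyl member runs `C[C:6](C)=[O+:8][O-:4].C1CC1C[NH2:2]>>C[C:6](C)([O:8][OH:4])[NH:2]CC1CC1`. The second member keeps the partner on the left and brings in `NCc1c(F)c(F)c(F)c(F)c1F` as the amine.

Read the bonds off the structures. C6-N2 forms, O4-H2 forms and N2-H2 breaks, all in the same step, and H2 ends up on O4. The group that differs stands on the methylene carbon bonded to N2. That places it one atom removed from the reacting atoms, and no bond of the group itself forms or breaks.

Three things are open. What does the change do to the barrier? How far has each bond come at the transition state of each member? And does any distance there go along with the barrier?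

For the energies, the level is ωB97M-V/def2-TZVP//B3LYP-D3(BJ)/def2-SVP in the gas phase, the energies are given in electronic energy and a barrier is counted from the separated molecules, unless something else is named. Computed for this pair, from the cyclopropyl member to the pentafluorophenyl member the barrier in electronic energy above the separated molecules at ωB97M-V/def2-TZVP//B3LYP-D3(BJ)/def2-SVP in the gas phase goes up by 2.2 kcal/mol, from -6.3 kcal/mol to -4.1 kcal/mol.

Now look at the two transition states, bond by bond. For the terms used from here on, by bond order is meant the Wiberg bond order in the IAO basis, by charge the IAO charge, at B3LYP-D3(BJ)/def2-SVP. As for the position on the path, the transition state is early in both members.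

The methylene carbon with the changed group is bonded to N2. The next bond to ask about is C6-N2. How long is it in each member? C6-N2 at the transition state of the pentafluorophenyl member, 2.08 Å, is shorter than that bond at the transition state of the cyclopropyl member, 2.12 Å. And how does it stand against the new bond to H2? At the transition state of the cyclopropyl member, C6-N2 is further along than O4-H2, and at the transition state of the pentafluorophenyl member, O4-H2 is less advanced than C6-N2. Against the breaking bond at nitrogen, the calculation has this: C6-N2 is further along than N2-H2 at the transition state of the cyclopropyl member, and C6-N2 is further along than N2-H2 at the transition state of the pentafluorophenyl member.

Then the hydrogen. What distance separates H2 from O4 at each saddle point? O4-H2 at the transition state of the cyclopropyl member, 1.92 Å, is longer than that bond at the transition state of the pentafluorophenyl member, 1.81 Å. How do the two bonds to H2 stand against each other? At the transition state of the cyclopropyl member, N2-H2 and O4-H2 are about equally far along, and at the transition state of the pentafluorophenyl member, N2-H2 and O4-H2 are about equally far along. On the remaining points, the two members are about the same in the N2-H2 distance, the charge on C6, the charge on O4, the charge on N2 and the charge on H2, all at the transition state.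

Where does the step end? The reaction energy in electronic energy between the separate, relaxed molecules of the two sides at ωB97M-V/def2-TZVP//B3LYP-D3(BJ)/def2-SVP in the gas phase for the cyclopropyl member, -42.9 kcal/mol, and that for the pentafluorophenyl member, -42.5 kcal/mol, are about the same.

Does the O4-H2 distance at the transition state go along with the barrier in this pair?

In this pair the lower barrier in electronic energy above the separated molecules at ωB97M-V/def2-TZVP//B3LYP-D3(BJ)/def2-SVP in the gas phase goes with the longer O4-H2 distance at the transition state.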